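`COC(=O)[N:1]=[N+:4]=[N-:6].CCC[C:2](C)=[CH2:8]`

N1-C2 and N6-C8 are the two bonds that have to be made in `COC(=O)[N:1]=[N+:4]=[N-:6].CCC[C:2](C)=[CH2:8]>>CCC[C@:2]1(C)[N:1](C(=O)OC)[N:4]=[N:6][CH2:8]1`. Nothing is drawn as breaking outright. C2-C8 drops to a single bond, and N1-N4 drops to a single bond too. N1 carries the ester group and becomes bonded to C2, the carbon that bears the methyl and propyl groups. N6 becomes bonded to C8, the methylene end of the alkene. The drawn product has a ring of five atoms: C2, N1, N4, N6 and C8.

The step drawn here, read from left to right, is a 1,3-dipolar cycloaddition of an azide to an alkene.

Where was the geometry found? The saddle point and the minima on both sides were optimised at B3LYP-D3(BJ)/def2-SVP, and at the saddle point the reacting atoms form a ring of five atoms. Every other level here is a single point on those optimised structures.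

That leaves three open questions. How high is the barrier at each level? What is the reaction energy at each level? How far does each single-point barrier stand from the barrier at the level of the geometry?

Unless the sentence names something else, read every energy as electronic energy at B3LYP-D3(BJ)/def2-SVP in the gas phase and every barrier as measured from the separated molecules.

The barrier comes first. The optimisation level itself yields an 11.9 kcal/mol barrier in electronic energy above the separated molecules at B3LYP-D3(BJ)/def2-SVP in the gas phase. The single points then take one functional with two basis sets, and after that a second functional. With the first basis set, the calculation arrives at an 18.9 kcal/mol barrier in electronic energy above the separated molecules at M06-2X/6-311+G(d,p)//B3LYP-D3(BJ)/def2-SVP in the gas phase. With the second basis set, the saddle point comes out with a 22.2 kcal/mol barrier in electronic energy above the separated molecules at M06-2X/def2-TZVP//B3LYP-D3(BJ)/def2-SVP in the gas phase. The second functional yields a 16.0 kcal/mol barrier in electronic energy above the separated molecules at PBE0-D3(BJ)/def2-TZVP//B3LYP-D3(BJ)/def2-SVP in the gas phase.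

What separates the two ends of the step, the alkene and azide on one side and the five-membered ring on the other? The optimisation level has a -31.0 kcal/mol reaction energy in electronic energy between the separate, relaxed molecules of the two sides at B3LYP-D3(BJ)/def2-SVP in the gas phase. The first single point has a -34.1 kcal/mol reaction energy in electronic energy between the separate, relaxed molecules of the two sides at M06-2X/6-311+G(d,p)//B3LYP-D3(BJ)/def2-SVP in the gas phase. The next one comes to a -29.8 kcal/mol reaction energy in electronic energy between the separate, relaxed molecules of the two sides at M06-2X/def2-TZVP//B3LYP-D3(BJ)/def2-SVP in the gas phase. The remaining one comes to a -32.5 kcal/mol reaction energy in electronic energy between the separate, relaxed molecules of the two sides at PBE0-D3(BJ)/def2-TZVP//B3LYP-D3(BJ)/def2-SVP in the gas phase.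

What, then, is the shift of each barrier against the level of the geometry? Taking the levels in the same order, set against B3LYP-D3(BJ)/def2-SVP, M06-2X/6-311+G(d,p)//B3LYP-D3(BJ)/def2-SVP raises the barrier, counted from the separated molecules, by 7.0 kcal/mol; both barriers are in electronic energy in the gas phase. Next, set against B3LYP-D3(BJ)/def2-SVP, M06-2X/def2-TZVP//B3LYP-D3(BJ)/def2-SVP raises the barrier, counted from the separated molecules, by 10.3 kcal/mol; both barriers are in electronic energy in the gas phase. Then, for the second functional, set against B3LYP-D3(BJ)/def2-SVP, PBE0-D3(BJ)/def2-TZVP//B3LYP-D3(BJ)/def2-SVP raises the barrier, counted from the separated molecules, by 4.1 kcal/mol; both barriers are in electronic energy in the gas phase.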